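Put yourself in the seat of someone who sees only `[H]/N=[C:1](/N)[N:4](N)[C-:3]=[NH2+:8]>>[H]/N=[C:1](N)\[C:3](=[N:4]\N)[NH2:8]` and nothing else. The forecaster thought at once of a shift of a group between two neighbouring atoms. What can you read off the drawing yourself? In the reactant `[H]/N=[C:1](/N)[N:4](N)[C-:3]=[NH2+:8]` the atom N4 is bonded to C1, to C3 and to an amino nitrogen. C3 carries a formal negative charge, and N8 next to it carries a formal positive one. In the product `[H]/N=[C:1](N)\[C:3](=[N:4]\N)[NH2:8]` both formal charges are gone. C1-N4 breaks and C3-C1 forms, while C3-N4 rises to a double bond and C3-N8 drops to a single bond. C1, C3 and N4 make up a ring of three atoms at the saddle point.

How did the reasoning go on from there? The forecaster reasoned that the product should lie well below the reactant, because the separated charges vanish and a carbon-carbon bond is made. The forecaster argued that a carbon group should migrate more slowly than a hydrogen would. It reasoned that the two nitrogen neighbours stabilise C3, and that disturbing this centre should cost energy. Against that, the forecaster held that the energy released and the small displacement of the atoms should keep the barrier moderate. From the same release of energy the forecaster inferred that the transition state should look like the reactant. The old bond was expected to be only a little stretched, and the new contact was expected to be still long.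

Now to the calculation, and geometry comes before energy. The saddle point shows C3-C1 at 1.76 Å and C1-N4 at 1.72 Å at the transition state. How far has each bond changed there? You need a definition for that: the charges are IAO charges and the bond orders are of Wiberg's kind, in the IAO basis, at B3LYP-D3(BJ)/def2-SVP on the data set's geometries. The calculation gives a bond order of 0.53 for C3-C1 at the transition state and a bond order of 0.53 for C1-N4. On the shares of change: C3-C1 has made 55% of its change in bond order, and C1-N4 has made 48% of its change in bond order. On their average: the two forming and breaking bonds have made 51% of their change in bond order on average. The other two bonds of C3 come out with a bond order of 1.32 for C3-N8 and a bond order of 1.39 for C3-N4. The charges in the three-membered ring are C1 with a charge of 0.33 e, C3 with a charge of -0.01 e and N4 with a charge of -0.15 e.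

How high is the climb? A word on conventions: energies are given in electronic energy at B3LYP-D3/TZVP in the gas phase, unless something else is named, and a barrier is counted from the reactant as the data set optimised it on its own. The energies are the RGD1 data set's own, at B3LYP-D3/TZVP; the set assigned the saddle point to this reaction with a trained classifier and reports no path followed from it at a DFT level; bond orders and charges are ours, at B3LYP-D3(BJ)/def2-SVP on the data set's geometries. The calculation gives a barrier of 42.1 kcal/mol in electronic energy at B3LYP-D3/TZVP in the gas phase (above the reactant as the data set optimised it on its own). Between the two sides it gives a reaction energy of -23.7 kcal/mol in electronic energy at B3LYP-D3/TZVP in the gas phase (between the molecules of the two sides, each as the data set optimised it on its own). For the way back it gives a reverse barrier of 65.8 kcal/mol in electronic energy at B3LYP-D3/TZVP in the gas phase (above the product as the data set optimised it on its own).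

Now take the guesses one at a time with me. On the height of the climb: the blind forecast of 22.0 kcal/mol for the barrier in electronic energy at B3LYP-D3/TZVP in the gas phase (above the reactant as the data set optimised it on its own) came out 20.1 kcal/mol too low. On the new bond: the blind forecast of 2.02 Å for C3-C1 at the transition state came out 0.26 Å too long. On the bond that breaks: the forecast of 1.80 Å for C1-N4 came out 0.08 Å too long, which counts as a hit. On the look of the saddle point: the blind forecast that the transition state would be early does not hold: the transition state is central.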